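`C[C:4](C)=[C:6]=O.CC(C(C)C)=[C:9]=[O:2]`

Two methyl groups sit on C4 of the dimethyl ketene `C[C:4](C)=[C:6]=O`, and C4 is joined by a double bond to C6, the middle carbon of the ketene unit. C6 carries nothing but C4 and its own oxygen, which is also bonded to it by a double bond. The partner `CC(C(C)C)=[C:9]=[O:2]` is also a ketene. Its middle carbon is C9 and its oxygen is O2. The carbon next to C9 holds one methyl group and one isopropyl group, so the two substituents of this partner differ, whereas the two on C4 are alike.

The reaction joins these two molecules in one drawn step through four atoms: C4, C6, C9 and O2. The new bond C4-C9 forms between the carbon with the two methyl groups and the middle carbon of the partner. The new bond C6-O2 forms between the middle carbon of the dimethyl ketene and the oxygen of the partner. In the same step C4-C6 drops to a single bond and C9-O2 drops to a single bond. The oxygen on C6 stays a carbonyl oxygen, and C9 keeps its double bond to the neighbouring carbon.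

The product is `C/C(C(C)C)=[C:9]1/[C:4](C)(C)[C:6](=O)[O:2]1`. Its ring has four members: three carbons and one oxygen. C4 is now a ring carbon with its two methyl groups still on it, bonded to C6 and C9. C6 is the ring carbonyl carbon, between C4 and O2. O2 is the ring oxygen, between C6 and C9, and the ring is a cyclic ester. C9 is the remaining ring carbon, and outside the ring its double bond runs to the carbon that holds the methyl group and the isopropyl group.

37 reactions that we have computed ourselves make up a card of this reaction's class: each, as drawn, a [2+2] cycloaddition of two ketenes to a 4-alkylidene beta-lactone (the diketene type), each with a path that joins its two ends; all of them pair two disubstituted ketenes. Energies are electronic energies at ωB97M-V/def2-TZVP//B3LYP-D3(BJ)/def2-SVP in the gas phase; a barrier counts from the separated molecules. Eight of ten barriers of the card lie between 12.7 kcal/mol and 23.3 kcal/mol; the median is 16.9 kcal/mol. Tried on its own members, each left out in turn, the median of the others misses the calculated barrier by 3.6 kcal/mol on the mean; 38% of these estimates lie within two kcal/mol. For this reaction the estimate, the median of the other members, is 16.8 kcal/mol. Computed for this reaction itself, the barrier is 23.2 kcal/mol. This barrier lies at the upper edge of the span in which eight of ten of the card's barriers lie. The estimate is 6.4 kcal/mol too low; this miss is larger than the card's mean error, 3.6 kcal/mol. At the saddle point, for C4-C9 eight of ten of the card's reactions have 1.76 Å to 2.11 Å, the card estimates 1.99 Å, and the calculation gives 1.90 Å; for C6-O2 eight of ten of the card's reactions have 2.18 Å to 2.48 Å, the card estimates 2.36 Å, and the calculation gives 2.28 Å. As judged by how far its bonds have changed, the saddle point is early.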